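`C[S@@:9](=[O:5])[CH2:1][CH2:6]CC#N`

Which bonds have to be made and broken at H6, O5, C6, C1 and S9 in `C[S@@:9](=[O:5])[CH2:1][CH2:6]CC#N>>C[S:9][OH:5].N#CC[CH:6]=[CH2:1]`?

As drawn, from left to right, this step is a sulfoxide syn elimination.

H6-O5 forms, H6-C6 breaks and C1-S9 breaks. H6 passes from C6 to O5. C6-C1 rises to a double bond.

What is the molecule on the left? It is `C[S@@:9](=[O:5])[CH2:1][CH2:6]CC#N`, a sulfoxide. S9 carries a methyl group, C1 and a double bond to O5, and is drawn as a stereocentre. C1 is a methylene carbon bonded to C6, also a methylene carbon, and C6 bears a cyanomethyl group.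

What stands on the right? Two molecules. The first, `C[S:9][OH:5]`, is methanesulfenic acid: S9 holds the methyl group and a single bond to O5, and O5 carries the former H6. The second, `[CH2:1]=[CH:6]CC#N`, is allyl cyanide: C1 is its methylene end, and C6 keeps the cyanomethyl group and a hydrogen.

All energies are electronic energies in the gas phase; a reaction energy is the difference between the separate, relaxed molecules of the two sides; the two levels differ in how the energy is computed, not in the structures: the geometries are those of B3LYP-D3(BJ)/def2-SVP. This step's reaction energy reads 12.9 kcal/mol at B3LYP-D3(BJ)/def2-SVP and 19.3 kcal/mol at ωB97M-V/def2-TZVP; that is a shift of +6.4 kcal/mol. In this class, with 87 steps counted, the shift has a median of +6.2 kcal/mol, eight of ten from +4.6 kcal/mol to +7.3 kcal/mol; among those counted, this step lies inside that span. With a further step of this class in hand, the estimate of the reaction energy at ωB97M-V/def2-TZVP is the value at B3LYP-D3(BJ)/def2-SVP plus 6.2 kcal/mol, allowing 1.6 kcal/mol (how far that span reaches from its median); that margin is on the change of level alone. Applied to this step, the rule turns 12.9 kcal/mol into 19.1 kcal/mol (plus 6.2 kcal/mol), against 19.3 kcal/mol at ωB97M-V/def2-TZVP, 0.2 kcal/mol away, inside the margin.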